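`C[Si](C)(C)/[C:8](=[CH:6]/[CH:9]=[CH2:2])[CH:7]=[CH2:5]`

One group on the chain, a trimethylsilyl group on C8, and hydrogen on all the other chain carbons: that is what `C[Si](C)(C)/[C:8](=[CH:6]/[CH:9]=[CH2:2])[CH:7]=[CH2:5]>>C[Si](C)(C)[C:8]1=[CH:7][CH2:5][CH2:2][CH:9]=[CH:6]1` offers as drawn. As drawn, from left to right, this step is a 6 pi electrocyclic ring closure.

Going along the reactant, `[CH2:2]=[CH:9]/[CH:6]=[C:8](\[CH:7]=[CH2:5])[Si](C)(C)C`, the open chain runs C5, C7, C8, C6, C9, C2: six carbons, three double bonds (C7-C5, C6-C8, C2-C9) and two single bonds between them (C8-C7, C9-C6). C5 and C2 are the two chain ends, each a methylene end with two hydrogens. C7, C6 and C9 carry one hydrogen each. C8 carries no hydrogen: its three neighbours are C7, C6 and the silicon, and the silicon carries three methyl groups. Note to self: the trimethylsilyl group sits on neither of the two atoms that join. It sits on an inner carbon of the chain. C8 is directly bonded to C7, and C7 is directly bonded to the end C5, so C5 lies two bonds from C8. C2 lies three bonds from C8, through C6 and C9.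

Now the bookkeeping. C2-C5 forms, and that one new bond closes the ring. No bond breaks outright; the other five bonds only shift their order. C7-C5 drops to a single bond. C2-C9 drops to a single bond. C6-C8 drops to a single bond. C8-C7 rises to a double bond. C9-C6 rises to a double bond. So three double bonds go in and two come out, and the carbon-silicon bond stays where it is, with the group still on C8.

The product, `C[Si](C)(C)[C:8]1=[CH:7][CH2:5][CH2:2][CH:9]=[CH:6]1`, has a ring of six carbons. It holds two double bonds, C8-C7 and C9-C6, joined through the single bond C6-C8, and opposite them the two methylene carbons C5 and C2, now bonded to each other. C8 keeps the trimethylsilyl group and is still a carbon of a double bond, now with C7 as its partner.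

Energies are electronic, at B3LYP-D3(BJ)/def2-SVP in the gas phase, counted from the minimum at the reactant end of the path; how far a bond has come means the share made of its change in Wiberg bond order between the path's two ends. The barrier comes to 24.1 kcal/mol, the reaction energy to -21.8 kcal/mol. The saddle point has C2-C5 at 2.26 Å (bond order 0.42). There the forming bond has come 40% of its way; in its class, 174 steps computed alike, the median is 40% and eight of ten lie between 37% and 41%: this step lies at that median. Halved at the median of their reaction energies, -22.7 kcal/mol, these steps show a median of 41% at the saddle points of the more downhill half and of 39% in the other half: 2 points apart, the more downhill half the further along, but step by step the tie is weak (a correlation of -0.45 between reaction energy and progress; short of -0.50): in this class the two halves do not part clearly; this step is of the less downhill half. The 87 classes computed alike, cut in three by their median reaction energies: in the most downhill third (-107.9 kcal/mol to -31.5 kcal/mol) the classes' saddle points lie at a median of 27%, in the middle third at 39%, in the third at the uphill end (-9.5 kcal/mol to +39.7 kcal/mol) at 51%; this step's class, at -22.7 kcal/mol, is of the middle third; for related steps textbooks know this direction, the more downhill the earlier the saddle point, as the Hammond postulate; inside this step's own class, as said, the halves do not show it. Eight of ten or more of the steps of this step's class keep within 3 points of its median; allow for as much on a next step of the class.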